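`COC(=O)[C:2]1=[C:9](C2CC2)[CH2:1][O:6][C:4](=O)[CH2:8]1`

Take the ring as drawn and start with what sits on it. C2 carries a methyl ester group, C9 carries a cyclopropyl group, and these two atoms are joined by the ring double bond. Next to C9 stands the methylene carbon C1, which is bonded to the ring oxygen O6. Next to C2 stands the methylene carbon C8, which is bonded to the carbonyl carbon C4. C4 is bonded to O6 as well, and that closes the ring. Count round the ring and you get six atoms. Here is the step: `COC(=O)[C:2]1=[C:9](C2CC2)[CH2:1][O:6][C:4](=O)[CH2:8]1>>COC(=O)[C:2]([C:9](C1CC1)=[CH2:1])=[CH2:8].O=[C:4]=[O:6]`

The step drawn here, read from left to right, is a retro-hetero-Diels-Alder loss of carbon dioxide from a 3,6-dihydro-2-pyranone to a diene.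

What has to happen on the way from left to right? Two bonds break, C8-C4 and C1-O6. C8-C2 rises to a double bond, and so does C9-C1. C2-C9 drops to a single bond. O6-C4 rises to a double bond, and C4 leaves with its two oxygens as carbon dioxide.

Are the two breaking bonds alike? Here is what a forecaster reasoned from the structures alone. The forecaster reasoned that C1-O6 was allylic to the ring double bond, and it reasoned that breaking it would place positive character on the fragment spanning C1, C9 and C2. The forecaster mistook the cyclopropyl group on C9 for a very good donor into such a developing cation, though C9 is the middle carbon of that allyl unit and the charge falls on its ends; on that premise it reasoned that C1-O6 should lengthen first. The leaving oxygen should be well served by the carbonyl on C4. C8-C4 was thought to be a plain carbon-carbon bond next to the ester group on C2. The forecaster wrongly assumed that the ester group should accept negative character at C8 through conjugation, though conjugation carries that charge to C9 and not into a group on C2, the carbon between them; it reasoned that C8-C4 should then follow C1-O6.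

Would anything stop on the way? The forecaster concluded that all of this should happen in a single concerted event with no intermediate along the way. Where would the transition state sit? The forecaster judged the change in electronic energy to be nearly flat or mildly uphill, and it inferred a central transition state. How high would the barrier be? The forecaster reasoned that the ring would have to distort strongly before its six electrons could delocalise, and it assumed that this loss of carbon dioxide should need heating. From that it reasoned its way to one figure for the barrier.

Now to the calculation, and two conventions before any number. Energies are given in electronic energy at B3LYP-D3(BJ)/def2-SVP in the gas phase, unless something else is named, and a barrier is counted from the minimum at the reactant end of the path. Charges are IAO charges and bond orders are Wiberg bond orders in the IAO basis.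

Which bonds should you watch on the climb? Keep your eyes on the two ring bonds that break.

25% into the stretch of the path in which the bonds change, the electronic energy at B3LYP-D3(BJ)/def2-SVP in the gas phase stands at 33.3 kcal/mol above the minimum at the reactant end of the path; C8-C4 is 1.56 Å long (bond order 0.89), C1-O6 is 1.88 Å long (0.68).

Now go on to the saddle point. Where does it lie? The transition state lies at 53% of the stretch of the path in which the bonds change. How high is it? The climb to it comes out as a 45.4 kcal/mol barrier in electronic energy above the minimum at the reactant end of the path at B3LYP-D3(BJ)/def2-SVP in the gas phase. Beside that stands a 50.0 kcal/mol barrier in electronic energy above the minimum at the reactant end of the path at ωB97M-V/def2-TZVP//B3LYP-D3(BJ)/def2-SVP in the gas phase. The blind forecast of 42.0 kcal/mol for the barrier in electronic energy above the minimum at the reactant end of the path at B3LYP-D3(BJ)/def2-SVP in the gas phase was 3.4 kcal/mol too low.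

And the place of the saddle point on the path? The blind forecast that the transition state would be central holds: judged by how far the bond changes have come, the transition state is central.

Do the two ring bonds change together or one after the other? C1-O6 reaches half of its change at 41% of the stretch of the path in which the bonds change, and C8-C4 reaches half of its change at 60% of that stretch. Look at the saddle point itself: at the transition state, C8-C4 is less advanced than C1-O6. The blind forecast that C1-O6 would change before C8-C4 along the path holds: along the path C1-O6 changes before C8-C4.

How many stages does the path have? The forecast that the path would run in one stage holds: the path runs in one stage.

Now go past the saddle point, to the far side of the stretch, and look at the same two ring bonds once more.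

97% into the stretch of the path in which the bonds change, the electronic energy at B3LYP-D3(BJ)/def2-SVP in the gas phase stands at 24.5 kcal/mol above the minimum at the reactant end of the path; C8-C4 is 2.32 Å long (bond order 0.09), C1-O6 is 2.47 Å long (0.02). At 97% of that stretch the path is not yet at its end: the energy there lies 22.7 kcal/mol above the minimum at the product end of the path. The full step comes with a reaction energy of 1.8 kcal/mol in electronic energy between the minima at the two ends of the path at B3LYP-D3(BJ)/def2-SVP in the gas phase.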